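Start with the two molecules as drawn, and look at what sits on the reacting atoms. The diene `Cl[C:5]1=[CH:6]C[CH:1]=[CH:3]1` carries its chlorine on C5, an inner diene carbon joined by a double bond to the diene end C6. The other diene end, C1, is bonded to C3 and has a hydrogen as its one substituent. A methylene links C6 to C1, and that closes a ring of five atoms. The imine `C/[N:9]=[CH:4]/C1CC1` has a methyl group on N9, and a cyclopropyl group and a hydrogen on C4.

What must happen? Two new bonds form between the diene ends and the imine. C4-N9 drops to a single bond, C6-C5 and C3-C1 drop to single bonds, and C5-C3 rises to a double bond. Where is the fork? C4 can meet either end of the diene. You can see one case in full here: `Cl[C:5]1=[CH:6]C[CH:1]=[CH:3]1.C/[N:9]=[CH:4]/C1CC1>>C[N:9]1[C@H:1]2C[C@H:6]([C:5](Cl)=[CH:3]2)[C@H:4]1C1CC1`. On the meta paths C6-C4 forms and C1-N9 closes. On the para paths C1-C4 forms and C6-N9 closes. Each pairing comes in two shapes, exo and endo, and that makes four paths. The exo meta path ends at `CN1[C@@H]2C=C(Cl)[C@@H](C2)[C@H]1C1CC1`, the endo para path at `CN1[C@@H]2C[C@@H](C=C2Cl)[C@H]1C1CC1`, the endo meta path at `CN1[C@H](C2CC2)[C@H]2C[C@@H]1C=C2Cl` and the exo para path at `CN1[C@@H]2C[C@@H](C=C2Cl)[C@@H]1C1CC1`. At each transition state the reacting atoms form a ring of six atoms.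

What should the structures lead you to expect? The forecaster reasoned that chlorine on C5 would act as a weak lone-pair donor into the diene. It reasoned that this would enlarge the share of C6 in the diene's highest occupied orbital. The forecaster expected that the electrophilic imine carbon C4 would bond to C6 and that N9 would close onto C1. The forecaster expected that both meta paths would lie below both para paths. It judged that this regiochemical gap should exceed the gap between endo and exo. The forecaster thought that the endo arrangement would bring the cyclopropyl group against the ring. The forecaster expected that exo would lie below endo within each pair.

Now the energies. What follows is electronic energy at ωB97M-V/def2-TZVP on geometries from B3LYP-D3(BJ)/def2-SVP in the gas phase, with each barrier counted from the separated molecules, wherever nothing else is named. The blind forecast that the barriers would rise in the order the exo meta path, the endo meta path, the exo para path and the endo para path does not hold: in rising order of the barrier in electronic energy above the separated molecules at ωB97M-V/def2-TZVP//B3LYP-D3(BJ)/def2-SVP in the gas phase: the exo meta path, 24.1 kcal/mol; the exo para path, 25.2 kcal/mol; the endo meta path, 27.1 kcal/mol; the endo para path, 28.5 kcal/mol.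

What do the four transition states look like? The bond orders are of Wiberg's kind, in the IAO basis and the charges are IAO charges, at B3LYP-D3(BJ)/def2-SVP. Follow the exo meta path to its saddle point: the two forming bonds have made 45% of their change in bond order on average at the transition state of the exo meta path, and C6-C4 and C1-N9 are about equally far along at the transition state of the exo meta path. That structure has a synchronicity of 0.97 at the transition state of the exo meta path. Next take the endo para path: the two forming bonds have made 46% of their change in bond order on average at the transition state of the endo para path, and C6-N9 and C1-C4 are about equally far along at the transition state of the endo para path. Its saddle point has a synchronicity of 0.99 at the transition state of the endo para path. On the endo meta path, you find that the two forming bonds have made 45% of their change in bond order on average at the transition state of the endo meta path, and at the transition state of the endo meta path, C6-C4 and C1-N9 are about equally far along. The optimised structure has a synchronicity of 0.98 at the transition state of the endo meta path. The exo para path closes the set: the two forming bonds have made 45% of their change in bond order on average at the transition state of the exo para path, and C1-C4 and C6-N9 are about equally far along at the transition state of the exo para path. There you read a synchronicity of 1.00 at the transition state of the exo para path. The transition state is central in all four paths.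

And the charges on the exo pair? The calculation has -0.15 e on C6 at the transition state of the exo meta path and -0.30 e on N9. Across the fork, the other exo structure has -0.13 e on C1 at the transition state of the exo para path and -0.29 e on N9.

What about the energy gap between those two exo paths? The exo meta path is favoured over the exo para path, of the paths computed: the barrier in electronic energy above the separated molecules at ωB97M-V/def2-TZVP//B3LYP-D3(BJ)/def2-SVP in the gas phase of the exo para path lies 1.1 kcal/mol above that of the exo meta path. Within the meta pairing, the barrier in electronic energy above the separated molecules at ωB97M-V/def2-TZVP//B3LYP-D3(BJ)/def2-SVP in the gas phase of the endo meta path lies 3.0 kcal/mol above that of the exo meta path. Now set the exo meta path beside the endo para path: the barrier in electronic energy above the separated molecules at ωB97M-V/def2-TZVP//B3LYP-D3(BJ)/def2-SVP in the gas phase of the endo para path lies 4.4 kcal/mol above that of the exo meta path. You can look at the exo pair once more as well. The exo meta path has a barrier on the exo meta path of 19.5 kcal/mol in electronic energy above the separated molecules at B3LYP-D3(BJ)/def2-SVP in the gas phase. The exo para path has a barrier on the exo para path of 20.1 kcal/mol in electronic energy above the separated molecules at B3LYP-D3(BJ)/def2-SVP in the gas phase.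

Turn now to the four products. In rising order of the reaction energy in electronic energy between the separate, relaxed molecules of the two sides at ωB97M-V/def2-TZVP//B3LYP-D3(BJ)/def2-SVP in the gas phase: the exo para path, -18.0 kcal/mol, and the exo meta path, -17.7 kcal/mol, about the same; the endo meta path, -16.2 kcal/mol, and the endo para path, -16.1 kcal/mol, about the same. Does the reaction energy go along with the barrier here?

Among the four paths, in every pair that differs in both, the lower barrier in electronic energy above the separated molecules at ωB97M-V/def2-TZVP//B3LYP-D3(BJ)/def2-SVP in the gas phase goes with the lower reaction energy between the separate, relaxed molecules of the two sides; in two further pairs the barrier differs though the reaction energy does not.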